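How far does the barrier of this step differ from one level of theory to another?

Begin with the drawing, because every number below belongs to these structures: `C/[N+:6]([O-:9])=[CH:2]/c1ccccc1F.COC[C:1]#[CH:8]>>COC[C:1]1=[CH:8][O:9][N:6](C)[C@H:2]1c1ccccc1F`. On the left, N6 carries a methyl group and the formal positive charge, and O9 carries the formal negative charge. C2 is double-bonded to N6 and bears one hydrogen and a phenyl ring, with a fluorine on the ring carbon next to the point of attachment. In the second molecule, C1 carries a methoxymethyl group and C8 carries a hydrogen, and C1-C8 is drawn as a triple bond. On the right, two bonds have formed: the new bond C2-C1 and the new bond O9-C8. They close a five-membered ring of C1, C8, O9, N6 and C2. C2-N6 drops to a single bond, and C1-C8 is drawn there as a double bond. The step drawn here, read from left to right, is a 1,3-dipolar cycloaddition of a nitrone to an alkyne.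

The saddle point and the minima on both sides were optimised at B3LYP-D3(BJ)/def2-SVP in the gas phase. At the saddle point, the reacting atoms form a ring of five atoms. Two questions are open. How high is the barrier at the level of these geometries, and what does each other level give when it is applied as a single point to those structures?

Unless something else is named, barriers are counted from the separated molecules and given in electronic energy, in the gas phase, at B3LYP-D3(BJ)/def2-SVP. The calculation finds a 9.5 kcal/mol barrier at B3LYP-D3(BJ)/def2-SVP in the gas phase, in electronic energy, above the separated molecules. For the step as a whole it has a reaction energy of -47.4 kcal/mol at B3LYP-D3(BJ)/def2-SVP in the gas phase, in electronic energy, between the separate, relaxed molecules of the two sides.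

Now take the other basis set, starting with B3LYP-D3(BJ)/6-31G(d). The single point there yields an 8.6 kcal/mol barrier at B3LYP-D3(BJ)/6-31G(d)//B3LYP-D3(BJ)/def2-SVP in the gas phase, in electronic energy, above the separated molecules. The step comes with a reaction energy of -48.4 kcal/mol at B3LYP-D3(BJ)/6-31G(d)//B3LYP-D3(BJ)/def2-SVP in the gas phase, in electronic energy, between the separate, relaxed molecules of the two sides. How large is the shift? Set against B3LYP-D3(BJ)/def2-SVP, B3LYP-D3(BJ)/6-31G(d)//B3LYP-D3(BJ)/def2-SVP moves the barrier, counted from the separated molecules, by 0.9 kcal/mol: the two values count as about the same; both barriers are in electronic energy in the gas phase.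

Staying with that basis set, the next level is B3LYP/6-31G(d). Its single point yields an 18.1 kcal/mol barrier at B3LYP/6-31G(d)//B3LYP-D3(BJ)/def2-SVP in the gas phase, in electronic energy, above the separated molecules. The step comes with a reaction energy of -38.6 kcal/mol at B3LYP/6-31G(d)//B3LYP-D3(BJ)/def2-SVP in the gas phase, in electronic energy, between the separate, relaxed molecules of the two sides. And the shift here? Set against B3LYP-D3(BJ)/def2-SVP, B3LYP/6-31G(d)//B3LYP-D3(BJ)/def2-SVP raises the barrier, counted from the separated molecules, by 8.6 kcal/mol; both barriers are in electronic energy in the gas phase.

Then comes another functional on the basis set of the optimisation: PBE0-D3(BJ)/def2-SVP. This single point yields an 8.2 kcal/mol barrier at PBE0-D3(BJ)/def2-SVP//B3LYP-D3(BJ)/def2-SVP in the gas phase, in electronic energy, above the separated molecules. The step comes with a reaction energy of -54.5 kcal/mol at PBE0-D3(BJ)/def2-SVP//B3LYP-D3(BJ)/def2-SVP in the gas phase, in electronic energy, between the separate, relaxed molecules of the two sides. What remains is the shift for this level: set against B3LYP-D3(BJ)/def2-SVP, PBE0-D3(BJ)/def2-SVP//B3LYP-D3(BJ)/def2-SVP lowers the barrier, counted from the separated molecules, by 1.3 kcal/mol; both barriers are in electronic energy in the gas phase.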